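I start with the drawn structures. The first partner is `COC(=O)C[C:4]#[N+:1][S-:6]`. Its chain runs C4, N1, S6. C4 is drawn triple-bonded to a positive N1, and S6 carries the negative formal charge. A methylene links C4 to the ester group. The second partner is `C/[CH:3]=[CH:2]/OC(F)(F)F`. Its double bond joins C2 and C3. C2 bears the trifluoromethoxy group, and C3 bears a methyl group. Each alkene carbon keeps one hydrogen.

C4 and S6 are the two ends that must bond, and C2 and C3 are the atoms on offer. I see a fork here. Each end can take either alkene carbon. Each product is drawn with a five-membered ring.

One path is `COC(=O)C[C:4]#[N+:1][S-:6].C/[CH:3]=[CH:2]/OC(F)(F)F>>COC(=O)C[C:4]1=[N:1][S:6][C@H:3](C)[C@H:2]1OC(F)(F)F`. Here C4-C2 forms and S6-C3 forms. The trifluoromethoxy-bearing carbon ends up bonded to carbon, and I name the path for that. The other path is `COC(=O)C[C:4]#[N+:1][S-:6].C/[CH:3]=[CH:2]/OC(F)(F)F>>COC(=O)C[C:4]1=[N:1][S:6][C@H:2](OC(F)(F)F)[C@H:3]1C`. Here C4-C3 forms and S6-C2 forms. The trifluoromethoxy-bearing carbon ends up bonded to sulfur. C2-C3 drops to a single bond on both paths. C4-N1 is drawn double in both products.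

Which path should have the lower barrier, judged from the structures alone? The forecaster reasoned that the carbon end of the dipole would be electron-poor and that the sulfur end would be soft and electron-rich. The forecaster thought that the oxygen on C2 would still donate a lone pair into the double bond, and that the trifluoromethyl group would damp that donation. The forecaster reasoned that C3 would then hold the electron density and the largest orbital coefficient, with its methyl adding to that, though the point about the methyl is probably mistaken, as a methyl tends to push π density towards the far alkene carbon. C2 would be the relatively electron-poor site, pulled down further by the three fluorines. The forecaster argued that C4 should seek C3 and that S6 should take C2. The opposite pairing would put the electrophilic C4 on the electron-poor C2. The forecaster expected that the path with the trifluoromethoxy-bearing carbon at sulfur would have the lower barrier. The forecaster judged that the damped donation would weaken the electronic bias and that the margin would be moderate.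

Energies are given in electronic energy at ωB97M-V/def2-TZVP//B3LYP-D3(BJ)/def2-SVP in the gas phase, unless something else is named, and a barrier is counted from the separated molecules. The blind forecast that the trifluoromethoxy-bearing carbon at sulfur path would have the lower barrier holds: the barrier in electronic energy above the separated molecules at ωB97M-V/def2-TZVP//B3LYP-D3(BJ)/def2-SVP in the gas phase on the trifluoromethoxy-bearing carbon at sulfur path, 9.8 kcal/mol, is lower than that on the trifluoromethoxy-bearing carbon at carbon path, 11.2 kcal/mol. Now the size of the gap. The blind forecast of 3.0 kcal/mol for the gap by which the trifluoromethoxy-bearing carbon at sulfur path would lie below the other, both barriers taken in electronic energy above the separated molecules at ωB97M-V/def2-TZVP//B3LYP-D3(BJ)/def2-SVP in the gas phase, came out 1.6 kcal/mol too large, which counts as a hit.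

I set the two paths side by side once more. The barrier in electronic energy above the separated molecules at ωB97M-V/def2-TZVP//B3LYP-D3(BJ)/def2-SVP in the gas phase of the trifluoromethoxy-bearing carbon at carbon path lies 1.4 kcal/mol above that of the trifluoromethoxy-bearing carbon at sulfur path. The trifluoromethoxy-bearing carbon at sulfur path is favoured over the trifluoromethoxy-bearing carbon at carbon path, of the paths computed.

Now I go inside the two transition states. The bond orders are of Wiberg's kind, in the IAO basis and the charges are IAO charges, at B3LYP-D3(BJ)/def2-SVP. The transition state is early in both paths. The two paths are about the same in the mean share of their change in bond order that the two forming bonds have made and the charge on C4, all at the transition state. That common ground is settled, and I move on to what differs.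

How even is the making of the two new bonds on each path? The synchronicity at the transition state of the trifluoromethoxy-bearing carbon at sulfur path, 0.87, is smaller than that at the transition state of the trifluoromethoxy-bearing carbon at carbon path, 0.95. I turn to the sulfur atom. The charge on S6 at the transition state of the trifluoromethoxy-bearing carbon at carbon path, 0.02 e, is more positive than that at the transition state of the trifluoromethoxy-bearing carbon at sulfur path, -0.02 e. Then the alkene carbons. One transition state carries a charge of -0.20 e on C3 at the transition state of the trifluoromethoxy-bearing carbon at sulfur path and a charge of 0.05 e on C2. The other carries a charge of 0.00 e on C2 at the transition state of the trifluoromethoxy-bearing carbon at carbon path and a charge of -0.15 e on C3.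

What about the two products? The reaction energy in electronic energy between the separate, relaxed molecules of the two sides at ωB97M-V/def2-TZVP//B3LYP-D3(BJ)/def2-SVP in the gas phase on the trifluoromethoxy-bearing carbon at sulfur path, -54.5 kcal/mol, and that on the trifluoromethoxy-bearing carbon at carbon path, -55.2 kcal/mol, are about the same. One more look at the two barriers remains. The barrier in electronic energy above the separated molecules at B3LYP-D3(BJ)/def2-SVP in the gas phase on the trifluoromethoxy-bearing carbon at sulfur path, 2.9 kcal/mol, is lower than that on the trifluoromethoxy-bearing carbon at carbon path, 4.5 kcal/mol.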